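Two bonds have to form in `[N-:6]=[N+:4]=[O:3].CC(C)O[CH:9]=[C:8](C)C>>CC(C)O[C@H:9]1[N:6]=[N:4][O:3][C:8]1(C)C`: O3-C8 and N6-C9. No bond breaks outright in the drawing. O3-N4 drops to a single bond, and C8-C9 drops to a single bond. C9 carries the isopropoxy group and one hydrogen, while C8 carries two methyl groups. Both carbons end up in a ring with O3, N4 and N6.

As drawn, from left to right, this step is a 1,3-dipolar cycloaddition of nitrous oxide to an alkene.

Where does the path pass between the two sides? The saddle point and the minima on both sides were optimised at B3LYP-D3(BJ)/def2-SVP. At the saddle point the reacting atoms form a ring of five atoms. Every other level in this account is a single point on those geometries.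

That leaves three questions. How high is the barrier on these structures at each level? What reaction energy does each level give? And how far does each single-point barrier stand from the barrier at the geometry's own level?

Take the barrier at the geometry's own level. Throughout, energies are given in electronic energy at B3LYP-D3(BJ)/def2-SVP in the gas phase, unless something else is named, and a barrier is counted from the separated molecules. For this step the calculation finds a 23.2 kcal/mol barrier in electronic energy above the separated molecules at B3LYP-D3(BJ)/def2-SVP in the gas phase.

Now the single points, beginning with the one that keeps the basis set of the geometry's own level. It gives a 29.1 kcal/mol barrier in electronic energy above the separated molecules at B3LYP/def2-SVP//B3LYP-D3(BJ)/def2-SVP in the gas phase. With the other basis set, the same geometries yield a 27.2 kcal/mol barrier in electronic energy above the separated molecules at B3LYP/6-31G(d)//B3LYP-D3(BJ)/def2-SVP in the gas phase. The remaining single point brings a 24.3 kcal/mol barrier in electronic energy above the separated molecules at PBE0-D3(BJ)/def2-SVP//B3LYP-D3(BJ)/def2-SVP in the gas phase.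

What about the two ends of the step, the separated reactants and the ring product? The geometry's own level has a -8.8 kcal/mol reaction energy in electronic energy between the separate, relaxed molecules of the two sides at B3LYP-D3(BJ)/def2-SVP in the gas phase. The first single point, taken in the same order, has a -3.5 kcal/mol reaction energy in electronic energy between the separate, relaxed molecules of the two sides at B3LYP/def2-SVP//B3LYP-D3(BJ)/def2-SVP in the gas phase. The next one comes to a -7.5 kcal/mol reaction energy in electronic energy between the separate, relaxed molecules of the two sides at B3LYP/6-31G(d)//B3LYP-D3(BJ)/def2-SVP in the gas phase. The remaining one stands at a -13.1 kcal/mol reaction energy in electronic energy between the separate, relaxed molecules of the two sides at PBE0-D3(BJ)/def2-SVP//B3LYP-D3(BJ)/def2-SVP in the gas phase.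

How far, then, does each barrier stand from the one at the geometry's own level? For the single point with the same basis set, from B3LYP-D3(BJ)/def2-SVP to B3LYP/def2-SVP//B3LYP-D3(BJ)/def2-SVP the barrier, counted from the separated molecules, rises by 5.9 kcal/mol; both barriers are in electronic energy in the gas phase. For the one with the other basis set, from B3LYP-D3(BJ)/def2-SVP to B3LYP/6-31G(d)//B3LYP-D3(BJ)/def2-SVP the barrier, counted from the separated molecules, rises by 4.0 kcal/mol (this shift includes the effect of dropping the dispersion correction); both barriers are in electronic energy in the gas phase. For the remaining single point, from B3LYP-D3(BJ)/def2-SVP to PBE0-D3(BJ)/def2-SVP//B3LYP-D3(BJ)/def2-SVP the barrier, counted from the separated molecules, rises by 1.1 kcal/mol; both barriers are in electronic energy in the gas phase.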